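Which bonds have to be made, and which broken, in `C[C:2]#[N+:6][CH2-:4].C[C:1]#[C:7]c1cccc(C#N)c1>>C[C:2]1=[N:6][CH2:4][C:7](c2cccc(C#N)c2)=[C:1]1C`?

As drawn, from left to right, this step is a 1,3-dipolar cycloaddition of a nitrile ylide to an alkyne.

Two bonds form, C2-C1 and C4-C7, and no drawn bond breaks. The triple bond C1-C7 of the alkyne is a double bond in the product. The carbon-nitrogen triple bond of the ylide likewise appears there as a double bond.

What does the ylide bring to these bonds? Its labelled structure is `C[C:2]#[N+:6][CH2-:4]`, a chain of C2, N6 and C4. C2 carries a methyl group and is joined to N6 by the triple bond. N6 bears a formal positive charge. C4, at the other end of the chain, bears a formal negative charge and two hydrogens.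

What does the alkyne bring? Its labelled structure is `C[C:1]#[C:7]c1cccc(C#N)c1`, and its two carbons carry different groups. C1 bears a methyl group. C7 bears a benzene ring, and the cyano group on that ring stands meta to C7.

Which end of the ylide meets which end of the alkyne? As drawn, C2 meets the methyl-bearing C1, and C4 meets the aryl-bearing C7.

What stands at the end of the step? The product is `C[C:2]1=[N:6][CH2:4][C:7](c2cccc(C#N)c2)=[C:1]1C`, a neutral molecule with a five-membered ring of C2, N6, C4, C7 and C1. C4 is now a methylene group between N6 and C7.

The barriers told here are electronic energies, all at B3LYP-D3(BJ)/def2-SVP; a barrier is counted from the separated molecules; every structure stays as optimised in the gas phase; a solvent model changes the energy alone. This step has a barrier of 5.2 kcal/mol in the gas phase and one of 6.5 kcal/mol in a conductor-like polarizable continuum model of acetonitrile: the change of medium shifts the barrier by +1.3 kcal/mol. Looking at all 305 counted steps of this class, the barrier shifts by a median of +1.8 kcal/mol, in eight of ten steps by +1.1 kcal/mol to +2.6 kcal/mol; this step belongs to those counted and lies within that span. As for a further step of this class, its barrier in the gas phase plus 1.8 kcal/mol stands for the one in the conductor-like model of acetonitrile; the margin that goes with the estimate is 0.8 kcal/mol (so far does the span reach from its median); the margin speaks of the shift alone and leaves open whether the continuum model is right. On the present step 5.2 kcal/mol plus 1.8 kcal/mol comes out at 7.0 kcal/mol, while the conductor-like model of acetonitrile gives 6.5 kcal/mol, so that 0.5 kcal/mol lies between the two, inside the margin; had nothing been added, 1.3 kcal/mol would lie between the two.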